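Which of the two additions across the triple bond of `C[C:7]#[CH:5]` by `COc1ccc([S:9][OH:3])cc1` has the lower barrier, and what tells their transition states apart?

Both paths start from these same two molecules. In the alkyne, C5 is the terminal carbon and carries a hydrogen, while C7 is the internal carbon and carries the methyl group. In the other molecule, S9 stands on the anisyl ring and bears O3, and O3 bears H3. What differs between the paths is which carbon takes sulfur and which takes the hydrogen.

One path is `C[C:7]#[CH:5].COc1ccc([S:9][OH:3])cc1>>COc1ccc([S@@:9](/[CH:5]=[CH:7]/C)=[O:3])cc1`. Here C5-S9 forms, C7-H3 forms and O3-H3 breaks, giving `C/C=C/[S@@](=O)c1ccc(OC)cc1`. Call this the terminal path, after the carbon that sulfur takes. The other path is `C[C:7]#[CH:5].COc1ccc([S:9][OH:3])cc1>>COc1ccc([S@@:9]([C:7](C)=[CH2:5])=[O:3])cc1`. Here C7-S9 forms, C5-H3 forms and O3-H3 breaks, giving `[CH2:5]=[C:7](C)[S@@:9](=[O:3])c1ccc(OC)cc1`. Call this the internal path. In each path two bonds form and one breaks, O3 stays on sulfur as O3-S9 goes from a single to a double bond, and the triple bond between C5 and C7 ends as a double bond. The drawings differ in the regiochemistry of the product and in nothing else that changes during the reaction.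

Throughout, by bond order is meant the Wiberg bond order in the IAO basis, at B3LYP-D3(BJ)/def2-SVP. Several things are open. How far have the forming bonds come at each transition state? How does the hydrogen stand between O3 and its new carbon? Which carbon does sulfur take on the path with the lower barrier, and by what margin?

Begin with the two new bonds of the terminal path. C5-S9 stands at 44% of its change in bond order at the transition state of the sulfur at less substituted carbon path, and C7-H3 stands at 38% of its change in bond order. Now the internal path, where sulfur and the hydrogen have traded carbons. C7-S9 stands at 40% of its change in bond order at the transition state of the sulfur at more substituted carbon path, and C5-H3 stands at 40% of its change in bond order.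

The energies come in here, and energies are given in electronic energy at ωB97M-V/def2-TZVP//B3LYP-D3(BJ)/def2-SVP in the gas phase, unless something else is named, and a barrier is counted from the separated molecules. How high does each path stand above the common zero of the two starting molecules? In the calculation, from the sulfur at less substituted carbon path to the sulfur at more substituted carbon path the barrier in electronic energy above the separated molecules at ωB97M-V/def2-TZVP//B3LYP-D3(BJ)/def2-SVP in the gas phase goes down by 3.9 kcal/mol, from 16.6 kcal/mol to 12.7 kcal/mol. The sulfur at more substituted carbon path is favoured over the sulfur at less substituted carbon path, of the paths computed.

What tells the two transition states apart? The hydrogen is the place to look, as it travels from oxygen to carbon in both paths. At the transition state of the sulfur at less substituted carbon path, O3-H3 and C7-H3 are about equally far along. Turning to the other carbon as the receiver, at the transition state of the sulfur at more substituted carbon path, O3-H3 and C5-H3 are about equally far along. Where do the saddle points lie between the two ends of each path? The transition state is central in both paths. Do the paths part in the overall share of change in the three bonds? Side by side, the two paths are about the same in the mean share of their change in bond order that the three forming and breaking bonds have made, the share of its change in bond order that O3-H3 has made and the synchronicity, all at the transition state.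

The products remain to be compared. In the terminal product, sulfur sits on C5 and the methyl group on C7. In the internal product, sulfur and the methyl group share C7, and C5 ends as a methylene group. What separates these two products in energy? The reaction energy in electronic energy between the separate, relaxed molecules of the two sides at ωB97M-V/def2-TZVP//B3LYP-D3(BJ)/def2-SVP in the gas phase on the sulfur at less substituted carbon path, -29.1 kcal/mol, is higher than that on the sulfur at more substituted carbon path, -30.5 kcal/mol.

The geometries come from a separate method, and its own barriers complete the comparison. The barrier in electronic energy above the separated molecules at B3LYP-D3(BJ)/def2-SVP in the gas phase on the sulfur at more substituted carbon path, 6.6 kcal/mol, is lower than that on the sulfur at less substituted carbon path, 10.9 kcal/mol.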